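`COc1ccc([N+:1](=[CH2:7])[CH-:2]/[CH:6]=[CH:9]\[CH3:3])cc1`

Look at nitrogen N1: it carries a para-methoxyphenyl group, the methylene carbon C7 and the carbon C2, as you see in `COc1ccc([N+:1](=[CH2:7])[CH-:2]/[CH:6]=[CH:9]\[CH3:3])cc1>>COc1ccc([N:1]([CH3:7])/[CH:2]=[CH:6]\[CH:9]=[CH2:3])cc1`. As drawn, from left to right, this step is a [1,6] shift of hydrogen from a methyl group, cis to the dipole on the far carbon of the vinyl group, to the methylene end of a vinyl azomethine ylide, giving an N-methyl-1-aminodiene. What do the formal charges tell you? You read a positive charge on N1, which is double-bonded to C7, and a negative charge on C2, which bears one hydrogen. Next to C2 stands C6, double-bonded to C9, and C9 carries the methyl carbon C3. Which hydrogen changes partner? It is H3, one of the three on C3. How far apart are the two carbons involved? Count the chain from C3 through C9, C6, C2 and N1 to C7: six atoms. H3-C3 breaks and H3-C7 forms. What happens between the heavy atoms? N1-C7 drops to a single bond, C9-C6 drops to a single bond, C6-C2 rises to a double bond, and C3-C9 rises to a double bond. In the product N1 and C2 are neutral, C7 is a methyl carbon, and C3 is a methylene end. Both barriers count from the reactant at its lowest located minimum, at B3LYP-D3(BJ)/def2-SVP in the gas phase, with geometries and harmonic frequencies of that level; in this class one molecule passes through the saddle point. No vibration is ever at rest; what all of them keep at absolute zero is the zero-point energy, and its change enters the barrier. This step has an electronic barrier of 5.5 kcal/mol; with zero-point energy it stands at 4.1 kcal/mol: a correction of -1.4 kcal/mol. 127 steps of the class are counted: their median correction is -1.6 kcal/mol, and four of five run from -2.1 kcal/mol to -1.2 kcal/mol; this step's correction lies inside that range. Once 1.6 kcal/mol was taken off, the electronic barrier came within the margin, 0.5 kcal/mol, of the barrier with zero-point energy in at least four of five counted steps; estimate a further step likewise. Here: 3.9 kcal/mol with the median correction, 4.1 kcal/mol by the calculation: 0.2 kcal/mol apart, inside the margin.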